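Trust the drawing and nothing else, at least to begin with. The drawing is `C[c:2]1oc(=O)[cH:1][cH:7][cH:3]1.CC(=O)[C:6]#[CH:9]>>CC(=O)[C:6]1=[CH:9][C@:2]2(C)OC(=O)[C@H:1]1[CH:7]=[CH:3]2`. What sits on the reacting atoms? In the six-membered ring of the left partner, C2 carries a methyl group and is bonded to the ring oxygen, while C1 stands next to the ring carbonyl carbon. C7 and C3 lie between C1 and C2 on the other side of the ring. In the second partner, C6 carries the acetyl group and C9 is the terminal carbon with its one hydrogen. Two bonds form, C1-C6 and C2-C9. The ring oxygen and the carbonyl carbon stay bonded to each other, and they remain as a bridge between C2 and C1. In the drawn product C6-C9 and C7-C3 are double bonds, while C1-C7 and C3-C2 are single bonds.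

The step drawn here, read from left to right, is a Diels-Alder reaction of a 2-pyrone with an alkyne.

What could one foretell from this alone? The forecaster reasoned that the ring oxygen would push density into C2, mistaking C2 for the nucleophilic end of the diene, when that oxygen in fact enriches C3 and the far end, C1. It reasoned that the acetyl group would make C9 the electrophilic end. From those premises the forecaster expected C2 to pair with C9, with C2-C9 changing before C1-C6. The forecaster expected a single stage, with one transition state and no intermediate. The forecaster reasoned that the ring would have to give up its partial stabilisation and that the alkyne would be a stiff partner. The forecaster thought that the supposed matching of the two partners would pull the barrier back down. The forecaster guessed a value for the barrier from these opposing effects. The forecaster expected a central transition state.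

All of that needs testing. For every energy below, barriers are counted from the complex of the two partners; unless something else is named they are given in electronic energy, in the gas phase, at B3LYP-D3(BJ)/def2-SVP. The bond orders are of Wiberg's kind, in the IAO basis.

How far apart do C1 and C6 stand, and C2 and C9, at a point on the way up? 24% into the stretch of the path in which the bonds change, the electronic energy at B3LYP-D3(BJ)/def2-SVP in the gas phase stands at 19.6 kcal/mol above the complex of the two partners; C1-C6 is 2.49 Å long (bond order 0.13), C2-C9 is 2.27 Å long (0.21).

Where does the transition state lie? The transition state comes at 39% of the stretch of the path in which the bonds change. On the position of this point, the blind forecast that the transition state would be central does not hold: the two forming bonds have made 34% of their change in bond order at the transition state, on average: by that measure (under 40% early, over 60% late) it is early; where it lies on the way, in per cent of the stretch, is another measure.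

How high is the pass, and does the answer depend on the method? The calculation returns a 25.0 kcal/mol barrier in electronic energy above the complex of the two partners at ωB97M-V/def2-TZVP//B3LYP-D3(BJ)/def2-SVP in the gas phase. The path's own figure is a 22.6 kcal/mol barrier in electronic energy above the complex of the two partners at B3LYP-D3(BJ)/def2-SVP in the gas phase. The blind forecast of 22.0 kcal/mol for the barrier in electronic energy above the complex of the two partners at B3LYP-D3(BJ)/def2-SVP in the gas phase lies 0.6 kcal/mol under the calculated value and counts as a hit.

Do C2-C9 and C1-C6 change one after the other? The blind forecast that C2-C9 would change before C1-C6 along the path has the numbers leaning in its favour: they put C2-C9 ahead, though not by enough on every measure for a firm call. The forecast that the path would run in one stage holds: the path runs in one stage.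

What of C1-C6 and C2-C9 beyond the saddle? 75% into the stretch of the path in which the bonds change, the electronic energy at B3LYP-D3(BJ)/def2-SVP in the gas phase stands at 0.8 kcal/mol above the complex of the two partners; C1-C6 is 1.96 Å long (bond order 0.69), C2-C9 is 1.66 Å long (0.88).

The point at 75% of that stretch is not the path's end: its energy stands 32.1 kcal/mol above the minimum at the product end of the path. The calculation gives a -31.3 kcal/mol reaction energy in electronic energy between the minima at the two ends of the path at B3LYP-D3(BJ)/def2-SVP in the gas phase.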